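The question is how high the barrier of the step `CCCC1=C/C(=C\[C@H](O)[C@@H](C)[OH:9])OC1=O.Cn1cc[n+:6]([C:7](C)=O)c1.CC(C)C(=O)[O-:5]>>CCCC1=C/C(=C\[C@H](O)[C@@H](C)[O:9][C:7](C)=O)OC1=O.CC(C)C(=O)[OH:5].Cn1cc[n:6]c1` is and what lengths O9-C7 and H9-O5 have at the saddle point.

The forecaster pictured the isobutyrate pulling H9 from O9 as O9 attacked C7 of the acetyl methylimidazolium. The forecaster had the structures, the bonds that change, the method and the questions, but no number. It expected one dominant saddle point for the oxygen attack and the proton transfer. The forecaster pictured the reactants as a tight ion pair. It reasoned that this electrostatic stabilisation must be partly lost, so a barrier should remain even with a very reactive acyl donor. The forecaster judged the carboxylate to be a base of limited strength toward an alcohol. It argued that the developing bond to the cationic C7 should greatly acidify the hydroxyl proton. The forecaster expected the electron-poor unsaturated system nearby to reduce the nucleophilicity of O9 slightly. On geometry, the forecaster reasoned that O9 would have to be substantially bonded for its proton to become acidic enough to move. It expected O9-C7 to be strongly shortened but longer than a finished tetrahedral bond. The forecaster reasoned that an alkoxide-like O9 should be more basic than the carboxylate, and it expected H9 to stand past the midpoint toward O5.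

Now the structures as drawn. O9 is the hydroxyl oxygen on the carbon that bears the methyl group. In the reactants O9 carries H9 and C7 is bonded to N6 of the cationic ring. In the products O9 is bonded to C7, O5 carries the former H9, and N6 belongs to a neutral ring.

In kind, the step is an acyl transfer from an acyl imidazolium ion to an alcohol, with a carboxylate taking the proton.

Structures and energies were produced by OrbMol v2 (a neural network potential). The potential approximates ωB97M-V with def2-TZVPD. Every electronic energy carries a correction from a small network trained on like steps at the potential's target DFT level.

The zero is the reactant-side minimum, with gas-phase electronic energy; at the reactant end the molecules lie together as a single complex.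

The step as a whole has an energy change of -22.1 kcal/mol, from one end of the path to the other, where the products stay together as one complex. For the height asked about, the computation yields a 7.4 kcal/mol barrier, and the blind guess of 12.0 kcal/mol for the barrier ended up 4.6 kcal/mol too high. The barrier is counted from a single conformer and arrangement of the partners, and a lower one may exist.

The geometries come next. The two bonds that break appear in the reactant geometry with C7-N6 measuring 1.44 Å at the reactant end and an O9-H9 distance of 1.00 Å at the path's reactant end. Next come a C7-N6 distance of 1.50 Å in the transition state and an O9-H9 distance of 1.31 Å in the transition structure. Bond orders are Wiberg values, computed with GFN2-xTB. The same picture holds a bond order of 0.85 for C7-N6 in the transition state and a bond order of 0.28 for O9-H9.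

The new bond O9-C7 has O9-C7 measuring 1.35 Å at the product end of the path. The attacking oxygen shows a bond order of 0.27 for O9-C7 at the saddle point. The computed structure shows O9-C7 at 2.08 Å at the saddle, and the guess of 1.72 Å for O9-C7 lay 0.36 Å too short.

The other new bond, H9-O5, has H9-O5 measuring 0.98 Å at the end of the path. The carboxylate oxygen shows a bond order of 0.55 for H9-O5 in the transition state. The proton sits with H9-O5 measuring 1.12 Å in the transition structure, and the guess of 1.15 Å for H9-O5 proved 0.03 Å too long. Zero-point energy is missing from the electronic energies, and a hydrogen moves in this step. A hydrogen bond that is not drawn joins a hydroxyl hydrogen that stays on its atom to N6 at the end. Not drawn is a hydrogen bond at the start and at the saddle point, from a hydroxyl hydrogen of the substrate that stays on its atom to O9. The path ends with the imidazole off the carbon, and a shallow adduct in between cannot be ruled out at the reference level.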